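`C/[N+:4]([O-:9])=[CH:5]/c1ccc(F)cc1.C/[CH:3]=[CH:8]/C=O`

Let us draw the ring in which everything happens: C5, N4, O9, C3 and C8, five atoms, and at the transition state they form a ring of just that size, in the exo arrangement with the enal s-trans. Three of these atoms come from one partner, `C/[N+:4]([O-:9])=[CH:5]/c1ccc(F)cc1`. There N4 carries the positive formal charge and a methyl group, O9 carries the negative one, and C5 bears a hydrogen and the fluorophenyl ring. The other two atoms come from `C/[CH:3]=[CH:8]/C=O`, where C3 holds the methyl group and C8 holds the aldehyde group.

Now the product, `C[N:4]1[O:9][C@@H:3](C)[C@H:8](C=O)[C@@H:5]1c1ccc(F)cc1`. We read off two new bonds: C5-C8 forms, and O9-C3 forms. C5-N4 drops to a single bond, and C8-C3 drops to a single bond as well. N4 and O9 stay neighbours, and both formal charges are gone. The whole change on one line is `C/[N+:4]([O-:9])=[CH:5]/c1ccc(F)cc1.C/[CH:3]=[CH:8]/C=O>>C[N:4]1[O:9][C@@H:3](C)[C@H:8](C=O)[C@@H:5]1c1ccc(F)cc1`.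

What do we want to know? How long are the two new bonds at the reactant end of the path, and what does the energy stand at there? Where does the transition state lie, and how high is it? Do the bonds change in one go or in separate stages? And where on the path does each new bond pass the middle of its own change?

Two conventions go on the board, and then we walk. For every word on bonding, the bond orders are of Wiberg's kind, in the IAO basis. For every height, energies are given in electronic energy at B3LYP-D3(BJ)/def2-SVP in the gas phase, unless something else is named, and a barrier is counted from the complex of the two partners.

We start at the reactant end and look at the two gaps, carbon to carbon and oxygen to carbon. In the calculation, 2% into the stretch of the path in which the bonds change, the electronic energy at B3LYP-D3(BJ)/def2-SVP in the gas phase stands at 6.3 kcal/mol above the complex of the two partners; C5-C8 is 2.84 Å long (bond order 0.03), O9-C3 is 2.46 Å long (0.08).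

Next we ask for the top. On the position, the transition state lies at 55% of the stretch of the path in which the bonds change. Computed for the climb is a barrier in electronic energy above the complex of the two partners at B3LYP-D3(BJ)/def2-SVP in the gas phase that comes to 19.0 kcal/mol. Right beside it on the board we write the single-point value on the same geometry, a barrier in electronic energy above the complex of the two partners at ωB97M-V/def2-TZVP//B3LYP-D3(BJ)/def2-SVP in the gas phase that comes to 20.7 kcal/mol. As for the character of this saddle point, judged by how far the bond changes have come, the transition state is central.

Now the question of stages. Along the path the bonds change in one stage. For each new bond we can also mark its own midpoint: O9-C3 reaches half of its change at 53% of the stretch of the path in which the bonds change, and C5-C8 reaches half of its change at 65% of that stretch.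

That leaves the product side. Beyond the top we look once more at the same two distances and their bond orders, and at the energy that goes with them. On that side of the path, 73% into the stretch of the path in which the bonds change, the electronic energy at B3LYP-D3(BJ)/def2-SVP in the gas phase stands at 14.2 kcal/mol above the complex of the two partners; C5-C8 is 2.07 Å long (bond order 0.56), O9-C3 is 1.66 Å long (0.73).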